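Bonds to make and break in `N#Cc1cccc([C:2](=[O:6])[N-:5][N+:1]#[C:7]c2ccccc2)c1>>N#Cc1cccc(-[c:2]2[o:6][c:7](-c3ccccc3)[n:1][n:5]2)c1`: C7-O6 forms, the carbonyl oxygen O6 closing onto the nitrile carbon C7, and no bond breaks outright. The starting molecule is an acyl nitrile imine, neutral overall, with an open chain that runs from O6 through C2, N5 and N1 to C7. C2 is the carbonyl carbon, double-bonded to O6, and it carries a phenyl ring with a cyano group meta to the point of attachment. N5 is bonded to C2 and has the formal negative charge; N1, the next atom along, has the formal positive charge. N1 is triply bonded to C7, and C7 carries a plain phenyl ring. Neither nitrogen bears a hydrogen or any other group. In the same step C2-O6 drops to a single bond, N5-C2 rises to a double bond, and C7-N1 goes from triple to double. C7 ends up with three neighbours: O6, N1 and its phenyl ring. Both formal charges are gone in the product. The new ring in the product is five-membered.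

36 reactions that we have computed ourselves make up a card (the numbers of one class's reactions, counted together) of this reaction's class: each is, as drawn, a ring closure of an N-acyl nitrile imine to a 1,3,4-oxadiazole; without exception they start from a nitrile imine with a carbon-bound group on the nitrile carbon and an acyl, methoxycarbonyl, dimethylcarbamoyl or (methylthio)carbonyl group on the end nitrogen. At ωB97M-V/def2-TZVP//B3LYP-D3(BJ)/def2-SVP in the gas phase, all energies are electronic; a barrier counts from the minimum at the reactant end of the path. The card's median barrier is 5.1 kcal/mol, and eight of ten of its barriers lie between 4.8 kcal/mol and 5.7 kcal/mol. With each member left out in turn, the median of the others misses its barrier by 0.4 kcal/mol on the mean and comes within two kcal/mol for 100% of them. For this reaction, left out of the count, the card says 5.1 kcal/mol. This reaction's calculated barrier is 5.3 kcal/mol. Against the card's middle eight tenths this barrier lies inside the span. By 0.2 kcal/mol the estimate is too low: a miss smaller than the card's mean error, 0.4 kcal/mol. At the saddle point, for C7-O6 the card's middle eight tenths run from 2.28 Å to 2.31 Å, the card's estimate is 2.30 Å, the calculated length 2.30 Å.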